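In `C[C:9](N)=[O:6].CC=[CH2:8]>>C/C=[CH:8]\[C:9](C)(N)[OH:6]` the carbonyl carbon C9 of acetamide carries a methyl group and an amino group, and its double bond goes to O6. In propene the reacting carbon, C8, is the methylene end of the double bond. It carries two hydrogens, one of them H8, and its partner in the double bond carries the methyl group. A class means here the same pattern of bonds that form, break or change their order, between the same elements; its members are steps of two public data sets, computed anew.

Nothing else takes part as drawn: there is no acid, no base and no metal, just the two molecules. Read as a synthetic chemist reads it, this is the addition of a carbon-hydrogen bond of the alkene across the carbon-oxygen double bond of the amide. Two bonds form. C9-C8 forms and joins the two molecules, and O6-H8 forms and puts H8 on oxygen. One bond breaks, C8-H8. C9-O6 drops to a single bond. The double bond of the alkene stays where it was drawn, at C8, and the methyl and amino groups stay on C9. At the saddle point the reacting atoms form a ring of four atoms: C8, H8, O6 and C9. The new molecule is an open chain with a new carbon-carbon link and a new hydroxyl group. C9 now bears four different groups: methyl, amino, hydroxyl and the alkenyl chain that starts at C8. C8 keeps one hydrogen, and the drawn double bond has C9 and the methyl group on the same side.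

Gas phase, electronic energies, barriers from the separated molecules; the geometries come from B3LYP-D3(BJ)/def2-SVP. +0.4 kcal/mol: by so much this step's barrier moves from M06-2X/def2-TZVP, 74.6 kcal/mol, to ωB97M-V/def2-TZVP, 75.0 kcal/mol. That move has a median of +0.6 kcal/mol in its class (89 steps computed alike) and runs from -0.9 kcal/mol to +1.2 kcal/mol in eight of ten: this step lies inside that span. The barrier at M06-2X/def2-TZVP with the class's median added came within 1.5 kcal/mol of the barrier at ωB97M-V/def2-TZVP in eight of ten or more of these steps: allow for as much on a next step of the class. On this step itself 74.6 kcal/mol with the median added gives 75.2 kcal/mol, 0.2 kcal/mol from the 75.0 kcal/mol at ωB97M-V/def2-TZVP: within that allowance; with nothing added the two barriers lie 0.4 kcal/mol apart; this step is itself among the 89 steps counted.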